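`Br[C:9]#[N+:8][O-:6].C1C[C:3](=[O:1])C1`

Two bonds have to be made, C9-O1 and O6-C3, and none is drawn as broken: `Br[C:9]#[N+:8][O-:6].C1C[C:3](=[O:1])C1>>Br[C:9]1=[N:8][O:6][C:3]2(CCC2)[O:1]1`. Read the two sides carefully. On the left, C9 carries the bromine and is triple-bonded to N8, N8 carries O6, and O1 is double-bonded to C3 of a ring of four carbons. On the right, C9-N8 is drawn double and O1-C3 drops to a single bond. The formal charges on N8 and O6 are gone, and C3 now belongs to two rings: the old ring of four carbons and a new ring of five atoms, C9, N8, O6, C3 and O1.

As drawn, from left to right, this step is a 1,3-dipolar cycloaddition of a nitrile oxide to a carbonyl group.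

The drawing settles what is joined to what, and it stops there. So what has to be known? How high is the saddle point between the two sides? From which starting point is that height counted? And does the height change when the same geometries are taken to another level of theory?

A height means something once its terms are fixed: barriers are counted from the separated molecules; unless something else is named they are given in electronic energy, in the gas phase, at ωB97M-V/def2-TZVP//B3LYP-D3(BJ)/def2-SVP. For this step the calculation finds a 12.4 kcal/mol barrier in electronic energy above the separated molecules at ωB97M-V/def2-TZVP//B3LYP-D3(BJ)/def2-SVP in the gas phase.

Is that the one number to quote? Two partners offer a second zero, the complex that they form. The same saddle point carries an 18.4 kcal/mol barrier in electronic energy above the complex of the two partners at ωB97M-V/def2-TZVP//B3LYP-D3(BJ)/def2-SVP in the gas phase.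

How far apart do the two zeros lie on the level of the geometry itself? Counted from the complex of the two partners the barrier in electronic energy at B3LYP-D3(BJ)/def2-SVP in the gas phase is 7.2 kcal/mol higher than counted from the separated molecules. Keep basis-set superposition in mind: with a double-zeta basis, partners that sit close use each other's basis functions, so the complex and the saddle point both come out a few kcal/mol too low relative to the separated molecules.

Now keep the zero at the separated molecules and change only the method. On the geometries optimised at B3LYP-D3(BJ)/def2-SVP, the saddle point's and those of the minima on both sides, the barrier in electronic energy above the separated molecules in the gas phase comes to 10.6 kcal/mol at B3LYP-D3(BJ)/def2-SVP, 12.7 kcal/mol at B3LYP-D3(BJ)/def2-TZVP, 14.5 kcal/mol at ωB97X-D/def2-SVP and 12.4 kcal/mol at ωB97M-V/def2-TZVP.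

What does each change amount to, taken on its own? Two of these comparisons can be put as shifts. Set against B3LYP-D3(BJ)/def2-SVP, B3LYP-D3(BJ)/def2-TZVP//B3LYP-D3(BJ)/def2-SVP raises the barrier, counted from the separated molecules, by 2.1 kcal/mol, both in electronic energy in the gas phase. In the second comparison, set against B3LYP-D3(BJ)/def2-SVP, ωB97X-D/def2-SVP//B3LYP-D3(BJ)/def2-SVP raises the barrier, counted from the separated molecules, by 3.9 kcal/mol, both in electronic energy in the gas phase.

A barrier describes the climb, and the sceptic still has to ask where the step lands. The calculation reaches a reaction energy in electronic energy between the minima at the two ends of the path at ωB97M-V/def2-TZVP//B3LYP-D3(BJ)/def2-SVP in the gas phase that comes to -36.9 kcal/mol. The same path has a reaction energy in electronic energy between the minima at the two ends of the path at B3LYP-D3(BJ)/def2-SVP in the gas phase that comes to -27.7 kcal/mol.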